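Which numbers can be quoted as the barrier of the step `o1c2c(cc1C#CCCCC)cn(c(=O)[n:2]2)C.C[CH2:1][Br:9]>>c1([n+:2](c2oc(cc2cn1C)C#CCCCC)[CH2:1]C)=O.[Br-:9]`? In the substrate N2 is a ring nitrogen between the carbonyl carbon and the ring carbon that carries the ring oxygen. In the bromoethane C1 carries a methyl group and Br9. In the product N2 bears the ethyl group and a positive formal charge, and Br9 is a bromide anion. Between the two sides N2-C1 forms and C1-Br9 breaks. The drawing shows a displacement of halide from an alkyl halide by a pyridine-type ring nitrogen.

How high is the saddle point that lies between reactants and products? In which kind of energy is that height given, and from which zero is it counted? Any number needs a convention: barriers start from the separated molecules, as gas-phase electronic energy, where nothing else is named. OrbMol v2 (a neural network potential) yielded energies and geometries. The step comes out with a barrier of 30.7 kcal/mol in electronic energy above the isolated molecules. The path was traced from a single initial conformer.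

Free energy is the next kind of energy on hand, here with low modes treated after Grimme. In that treatment each vibration's entropy lies between that of a harmonic oscillator and that of a free rotor, closer to the rotor the softer the vibration, while zero-point energy and enthalpy stay harmonic. What does this change of kind do to the number? The barrier measured from the isolated molecules rises by 14.0 kcal/mol as free energy (298 K and 1 atm, Grimme's treatment of low modes) takes the place of electronic energy. With that shift this step has a barrier of 44.7 kcal/mol in free energy above the separate molecules.

With two partners, where does the count begin? Counting from the complex of the two partners instead of the isolated molecules puts 6.1 kcal/mol on the electronic barrier. Taking the other zero, this step shows a barrier of 36.8 kcal/mol in electronic energy above the complex of both partners. The same saddle point also carries a barrier of 37.7 kcal/mol in free energy above the complex of both partners. The potential imitates ωB97M-V/def2-TZVPD.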